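The step as drawn is `CS[C:6](=[S:1])[O:7][CH2:2][C@@H:3](C)C=O>>CS[C:6]([SH:1])=[O:7].C[C:3](C=O)=[CH2:2]`. As drawn, from left to right, this step is a Chugaev elimination. The reactant `CS[C:6](=[S:1])[O:7][CH2:2][C@@H:3](C)C=O` is a xanthate ester: C6 carries the doubly bonded sulfur S1, a methylsulfanyl group and the oxygen O7. O7 links C6 to the methylene carbon C2, and C2 is joined to C3. C3 bears H3, a methyl group and a formyl group, and it is the stereocentre of the reactant. The product side holds two separate molecules. One is `CS[C:6](=[O:7])[SH:1]`, in which S1 carries the former H3. The other is methacrolein, `[CH2:2]=[C:3](C)C=O`, with the methyl and formyl groups on C3 and with C2 as its methylene end. The new bond on the product side is H3-S1, and the bonds that are gone are H3-C3 and C2-O7. H3 passes from C3 to S1. C3-C2 rises to a double bond, O7-C6 rises to a double bond, and C6-S1 drops to a single bond. At the transition state the reacting atoms form a ring of six atoms. Its shape is s-cis: the oxygen of the formyl group lies on the same side of its bond to C3 as the forming double bond C3-C2. The comparison is of electronic energies in the gas phase; the geometries come from B3LYP-D3(BJ)/def2-SVP and stay the same at both levels; by reaction energy is meant the difference between the separate, relaxed molecules of the two sides. The reaction energy of this step is 8.2 kcal/mol at M06-2X/def2-TZVP, 7.0 kcal/mol at ωB97M-V/def2-TZVP; the shift is -1.2 kcal/mol. Among the 148 steps counted for this class, the median shift is -0.8 kcal/mol, with eight of ten between -1.5 kcal/mol and -0.3 kcal/mol; this step is among those counted and lies inside that span. On a further step of the class, take 0.8 kcal/mol off its reaction energy at M06-2X/def2-TZVP to estimate the one at ωB97M-V/def2-TZVP, with a margin of 0.7 kcal/mol, as far as that span reaches from the median; the margin tells how well the one level can stand in for the other in this class, not how accurate either is. This step by the rule: 8.2 kcal/mol less 0.8 kcal/mol comes to 7.4 kcal/mol; the value computed at ωB97M-V/def2-TZVP is 7.0 kcal/mol, 0.4 kcal/mol away, inside the margin.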